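Two bonds change in `c1cc(C2CCC2)c[c:4]([N+:1]#[C-:7])c1>>c1cc(C2CCC2)c[c:4]([C:7]#[N:1])c1`: C4-C7 forms and C4-N1 breaks. The step drawn here, read from left to right, is a rearrangement of an isocyanide to a nitrile.

I read the left side. C4 is a carbon of the benzene ring. It carries N1, and N1 carries C7. N1 has a formal plus charge. C7 has a formal minus charge and is the terminal atom.

Now the right side. C4 carries C7, and C7 carries N1. N1 is the terminal atom now. Both formal charges are gone. N1 and C7 are triply bonded on both sides of the arrow. So the two-atom unit stays whole and ends up attached to the ring through its other atom.

Nothing is added and nothing leaves. Both sides hold the same atoms. The benzene ring also carries a four-membered carbon ring, and none of that ring's bonds is on my list. I set it aside. Three atoms stay in view: C4, N1 and C7.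

What is open? I write the questions down. Where on the path does the transition state lie? How high is it? Do the two bonds change together or one after the other?

My plan is simple. I walk the path from the reactant end towards the product end and stop to read the two changing bonds. I fix the terms for that. By bond order is meant the Wiberg bond order in the IAO basis. Energies are given in electronic energy at B3LYP-D3(BJ)/def2-SVP in the gas phase, unless something else is named, and a barrier is counted from the minimum at the reactant end of the path.

At my opening stop I look at two contacts: C7 to C4, and N1 to C4. In the calculation, at 4% of the stretch of the path in which the bonds change the electronic energy at B3LYP-D3(BJ)/def2-SVP in the gas phase is 20.1 kcal/mol above the minimum at the reactant end of the path, with C4-C7 at 2.27 Å (bond order 0.06), C4-N1 at 1.43 Å (0.96).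

I move on along the path. I keep my eyes on the same three atoms and read both contacts again around C4. Along the computed path, at 49% of that stretch the energy is 39.9 kcal/mol, with C4-C7 at 1.75 Å (bond order 0.49), C4-N1 at 1.63 Å (0.65).

At 49% of that stretch the path is not yet at its end: the energy there lies 59.1 kcal/mol above the minimum at the product end of the path. The step as a whole comes out with a reaction energy of -19.2 kcal/mol in electronic energy between the minima at the two ends of the path at B3LYP-D3(BJ)/def2-SVP in the gas phase.

Where is the top of the path? The transition state lies at 63% of the stretch of the path in which the bonds change. Judged by how far the bond changes have come, the transition state is late.

How many stages does the path have? The path has a single stage.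

How high is the top? The calculation gives a 42.1 kcal/mol barrier in electronic energy above the minimum at the reactant end of the path at B3LYP-D3(BJ)/def2-SVP in the gas phase. Beside it I place a 37.1 kcal/mol barrier in electronic energy above the minimum at the reactant end of the path at ωB97M-V/def2-TZVP//B3LYP-D3(BJ)/def2-SVP in the gas phase.

One question is left on my list, the one about the two bonds. Do they move together or one after the other? I look for the place where each bond stands at the middle of its change. C4-C7 reaches half of its change at 54% of the stretch of the path in which the bonds change, and C4-N1 reaches half of its change at 57% of that stretch.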